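In `Cl[c:5]1o[cH:8][cH:1][cH:6]1.COC(OC)[CH:2]=[O:4]>>COC(OC)[C@H:2]1[C@:5]2(Cl)O[C@@H:8]([CH:1]=[CH:6]2)[O:4]1`, two new bonds have to form, C5-C2 and C8-O4. C5 is the chlorine-bearing carbon of `Cl[c:5]1[cH:6][cH:1][cH:8]o1`, and C8 is the other ring carbon joined to the ring oxygen. C2 and O4 are the carbon and the oxygen of the aldehyde group of `COC([CH:2]=[O:4])OC`, and C2 also carries the dimethoxymethyl group. C2-O4 drops to a single bond, C5-C6 and C1-C8 each drop to a single bond, and C6-C1 rises to a double bond. The step drawn here, read from left to right, is a hetero-Diels-Alder reaction of a diene with a heterodienophile.

The saddle point of this step was located at B3LYP-D3(BJ)/def2-SVP in gas phase, as were the minima on both sides. At the saddle point the reacting atoms form a ring of six atoms, and the shape is endo, with dimethoxymethyl as the reference group. Every other level named here is a single point on those structures. How high is the barrier at the geometry's own level? What does each single point give for this step, and how far does each value lie from the one at the geometry's own level?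

What follows is electronic energy at B3LYP-D3(BJ)/def2-SVP in the gas phase, with each barrier counted from the separated molecules, wherever nothing else is named. The step carries a 19.8 kcal/mol barrier above the separated molecules, in electronic energy at B3LYP-D3(BJ)/def2-SVP in the gas phase. The opening single point yields a 23.6 kcal/mol barrier above the separated molecules, in electronic energy at B3LYP-D3(BJ)/def2-TZVP//B3LYP-D3(BJ)/def2-SVP in the gas phase. The next one yields a 19.2 kcal/mol barrier above the separated molecules, in electronic energy at PBE0-D3(BJ)/def2-TZVP//B3LYP-D3(BJ)/def2-SVP in the gas phase. The remaining two yield a 21.8 kcal/mol barrier above the separated molecules, in electronic energy at ωB97X-D/def2-SVP//B3LYP-D3(BJ)/def2-SVP in the gas phase, and then a 25.1 kcal/mol barrier above the separated molecules, in electronic energy at ωB97X-D/def2-TZVP//B3LYP-D3(BJ)/def2-SVP in the gas phase.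

Now the reaction energies. The step as drawn has a 1.1 kcal/mol reaction energy between the separate, relaxed molecules of the two sides, in electronic energy at B3LYP-D3(BJ)/def2-SVP in the gas phase. The opening pair of single points yields a 6.9 kcal/mol reaction energy between the separate, relaxed molecules of the two sides, in electronic energy at B3LYP-D3(BJ)/def2-TZVP//B3LYP-D3(BJ)/def2-SVP in the gas phase, and then a -1.9 kcal/mol reaction energy between the separate, relaxed molecules of the two sides, in electronic energy at PBE0-D3(BJ)/def2-TZVP//B3LYP-D3(BJ)/def2-SVP in the gas phase. The remaining pair yields a -2.3 kcal/mol reaction energy between the separate, relaxed molecules of the two sides, in electronic energy at ωB97X-D/def2-SVP//B3LYP-D3(BJ)/def2-SVP in the gas phase, and then a 2.8 kcal/mol reaction energy between the separate, relaxed molecules of the two sides, in electronic energy at ωB97X-D/def2-TZVP//B3LYP-D3(BJ)/def2-SVP in the gas phase.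

What separates each barrier from the value at the geometry's own level? From B3LYP-D3(BJ)/def2-SVP to B3LYP-D3(BJ)/def2-TZVP//B3LYP-D3(BJ)/def2-SVP the barrier, counted from the separated molecules, rises by 3.8 kcal/mol; both barriers are in electronic energy in the gas phase. For the next single point, from B3LYP-D3(BJ)/def2-SVP to PBE0-D3(BJ)/def2-TZVP//B3LYP-D3(BJ)/def2-SVP the barrier, counted from the separated molecules, moves by 0.6 kcal/mol: the two values count as about the same; both barriers are in electronic energy in the gas phase. Then, from B3LYP-D3(BJ)/def2-SVP to ωB97X-D/def2-SVP//B3LYP-D3(BJ)/def2-SVP the barrier, counted from the separated molecules, rises by 2.0 kcal/mol; both barriers are in electronic energy in the gas phase. Finally, from B3LYP-D3(BJ)/def2-SVP to ωB97X-D/def2-TZVP//B3LYP-D3(BJ)/def2-SVP the barrier, counted from the separated molecules, rises by 5.3 kcal/mol; both barriers are in electronic energy in the gas phase. Outside that comparison, ωB97M-V/def2-TZVP, which benchmarks usually find more accurate, gives this step a reaction energy of -2.2 kcal/mol on the same geometries. Whether the step is uphill or downhill therefore depends on the level.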